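Five atoms make up the ring in which the bonds change at the saddle point of `[CH:5]#[N+:3][NH-:4].COC(=O)O[C:7]1=[CH:9]CCCC1>>COC(=O)O[C@:7]12CCCC[C@H:9]1[CH:5]=[N:3][NH:4]2`: C5, N3 and N4 from one reactant, C7 and C9 from the other. As drawn, from left to right, this step is a 1,3-dipolar cycloaddition of a nitrile imine to an alkene. In `[CH:5]#[N+:3][NH-:4]`, C5 carries one hydrogen and is triple-bonded to N3, which bears the formal positive charge; N4, bonded to N3, bears the formal negative charge and one hydrogen. In `COC(=O)O[C:7]1=[CH:9]CCCC1`, C7 and C9 are the double-bonded pair of a six-membered ring, and C7 also bears the carbonate oxygen. Two bonds form: C5-C9 and N4-C7. C9-C7 drops to a single bond, and C5-N3, drawn triple in the reactant, is drawn double in the product. C7 and C9 then belong both to the original six-membered ring and to a new five-membered ring, which also holds C5, N3 and N4.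

The saddle point and the minima on both sides were optimised at B3LYP-D3(BJ)/def2-SVP; every other level here is a single point on those geometries. How high is the barrier of this step, and what does each other level do to it? How does the reaction energy read from level to level? What follows is electronic energy at B3LYP-D3(BJ)/def2-SVP in the gas phase, with each barrier counted from the separated molecules, wherever nothing else is named.

One level differs from the geometry's own by the dispersion term alone. At B3LYP-D3(BJ)/def2-SVP, in electronic energy, the D3(BJ) dispersion term lowers the barrier, counted from the separated molecules, by 7.5 kcal/mol. Next, only the basis set is exchanged. With B3LYP-D3(BJ)/def2-SVP as the reference, B3LYP-D3(BJ)/6-31G(d)//B3LYP-D3(BJ)/def2-SVP gives a barrier, counted from the separated molecules, that is 1.2 kcal/mol lower, in electronic energy in the gas phase. A change of functional on that basis set comes next. With B3LYP-D3(BJ)/def2-SVP as the reference, M06-2X/6-31G(d)//B3LYP-D3(BJ)/def2-SVP gives a barrier, counted from the separated molecules, that is 1.1 kcal/mol higher, in electronic energy in the gas phase. That functional is then paired with another basis set. With B3LYP-D3(BJ)/def2-SVP as the reference, M06-2X/def2-TZVP//B3LYP-D3(BJ)/def2-SVP gives a barrier, counted from the separated molecules, that is 5.1 kcal/mol higher, in electronic energy in the gas phase. One further functional on that basis set closes the series. With B3LYP-D3(BJ)/def2-SVP as the reference, ωB97X-D/def2-TZVP//B3LYP-D3(BJ)/def2-SVP gives a barrier, counted from the separated molecules, that is 5.9 kcal/mol higher, in electronic energy in the gas phase.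

Now the barriers themselves, level by level. With the saddle point and the minima on both sides kept as optimised at B3LYP-D3(BJ)/def2-SVP, the barrier in electronic energy above the separated molecules in the gas phase comes to 7.4 kcal/mol at B3LYP-D3(BJ)/def2-SVP, 14.9 kcal/mol at B3LYP/def2-SVP, 6.2 kcal/mol at B3LYP-D3(BJ)/6-31G(d), 8.5 kcal/mol at M06-2X/6-31G(d), 12.5 kcal/mol at M06-2X/def2-TZVP and 13.3 kcal/mol at ωB97X-D/def2-TZVP.

Now the reaction energies. For the two sides of the step the calculation finds a reaction energy of -69.1 kcal/mol between the separate, relaxed molecules of the two sides, in electronic energy at B3LYP-D3(BJ)/def2-SVP in the gas phase, beside a reaction energy of -61.4 kcal/mol between the separate, relaxed molecules of the two sides, in electronic energy at B3LYP/def2-SVP//B3LYP-D3(BJ)/def2-SVP in the gas phase. Next come a reaction energy of -70.4 kcal/mol between the separate, relaxed molecules of the two sides, in electronic energy at B3LYP-D3(BJ)/6-31G(d)//B3LYP-D3(BJ)/def2-SVP in the gas phase and a reaction energy of -78.3 kcal/mol between the separate, relaxed molecules of the two sides, in electronic energy at M06-2X/6-31G(d)//B3LYP-D3(BJ)/def2-SVP in the gas phase. The series ends with a reaction energy of -70.4 kcal/mol between the separate, relaxed molecules of the two sides, in electronic energy at M06-2X/def2-TZVP//B3LYP-D3(BJ)/def2-SVP in the gas phase and a reaction energy of -70.8 kcal/mol between the separate, relaxed molecules of the two sides, in electronic energy at ωB97X-D/def2-TZVP//B3LYP-D3(BJ)/def2-SVP in the gas phase.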